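Begin at the reactant end of the path and trust only what the drawing shows. The claim to be tested is this one: `[N-:3]=[N+:2]=[O:4].COCC[C:1]#[CH:8]>>COCC[c:1]1[o:4][n:2][n:3][cH:8]1`.

The step drawn here, read from left to right, is a 1,3-dipolar cycloaddition of nitrous oxide to an alkyne.

Check the left side atom by atom. In nitrous oxide N2 is the central atom, joined to N3 on one side and O4 on the other, and the formal charges sit on N3, negative, and N2, positive. In the alkyne C1 and C8 share a triple bond; C8 carries the hydrogen, and C1 carries a chain of two methylene groups that ends in a methoxy group. Nothing joins the two molecules at this end.

Now the right side. The drawn product holds a five-membered ring. Its members, read in turn, are C1, O4, N2, N3 and C8, with the chain still on C1 and the hydrogen still on C8. Two bonds form, O4-C1 and N3-C8. C1-C8 is a triple bond on the left and a ring bond on the right; O4-N2 and N2-N3 are double on the left and ring bonds on the right.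

So much can be read off the drawing. What it leaves open is how high the path climbs, where along it the transition state stands, and what the distances are on the way. Two conventions come in here. Energies are given in electronic energy at B3LYP-D3(BJ)/def2-SVP in the gas phase and a barrier is counted from the complex of the two partners, unless something else is named. The bond orders are of Wiberg's kind, in the IAO basis.

Take the two pairs that must meet, O4 with C1 and N3 with C8. How far apart do they stand at a point on the rising part of the path? 24% of the way along the stretch of the path in which the bonds change, the electronic energy at B3LYP-D3(BJ)/def2-SVP in the gas phase lies 25.5 kcal/mol above the complex of the two partners; O4-C1 measures 2.24 Å (bond order 0.19), N3-C8 measures 2.11 Å (0.27).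

Where, on that scale, does the transition state lie? The transition state lies at 32% of the stretch of the path in which the bonds change.

And how high is that saddle point? The calculation finds a 26.5 kcal/mol barrier above the complex of the two partners, in electronic energy at B3LYP-D3(BJ)/def2-SVP in the gas phase, and beside it stands a 30.9 kcal/mol barrier above the complex of the two partners, in electronic energy at ωB97M-V/def2-TZVP//B3LYP-D3(BJ)/def2-SVP in the gas phase.

How far have O4-C1 and N3-C8 come there, taken as a pair? Early or late is judged here by the bond orders: on average the two forming bonds have come 27% of their way at the transition state (early under 40%, late over 60%), which makes it early; the place on the way, in per cent of the stretch, is a second measure. The path has a single stage.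

One more check on the same two bonds: what do O4-C1 and N3-C8 show beyond the saddle point? 52% of the way along the stretch of the path in which the bonds change, the electronic energy at B3LYP-D3(BJ)/def2-SVP in the gas phase lies 19.4 kcal/mol above the complex of the two partners; O4-C1 measures 1.99 Å (bond order 0.50), N3-C8 measures 1.78 Å (0.71). The path goes on beyond the point at 52% of that stretch: the energy there is still 61.1 kcal/mol above the minimum at the product end of the path. The step has a reaction energy of -41.7 kcal/mol between the minima at the two ends of the path, in electronic energy at B3LYP-D3(BJ)/def2-SVP in the gas phase.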